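A forecaster who saw the drawn structures and the list of changing bonds, with no computed number in view, had this step before it: `c1c2C(CC)(C(O[c:5]2[cH:9][cH:1]c1C(=O)c1sccc1)=O)CC.[CH3:3]>>[C:5]12[C@H:9]([CH3:3])[CH:1]=C(C=C1C(CC)(CC)C(=O)O2)C(c1sccc1)=O`. The step is an attack of a small carbon radical on a ring carbon of a six-membered aromatic ring. C3 is the carbon of the methyl radical, and C9 is the ring carbon that it attacks. In the substrate, C9 carries a hydrogen and lies between C5 and C1. C5 bears the oxygen of a five-membered lactone fused to the ring, and the ring carbon next to C1 bears a ketone. The one bond that forms as drawn is C9-C3. In the drawn product, C9 is bonded to C5, C1, C3 and a hydrogen, and C5 carries the unpaired electron.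

The forecaster reasoned that the main cost would lie in the disturbance of the ring, offset by the growth of the new bond. The forecaster thought that the hydrogen on C9 would leave the approach open. Addition at C9 should place spin on C5, on C1 and on the ring carbon para to C9. The forecaster expected some help from the oxygen on C5, weakened by its tie to the lactone. The forecaster judged that the ketone could not spread the spin into its carbonyl group and would help only inductively, by making the ring poorer in electrons for a mildly nucleophilic radical. These effects should bring the barrier only slightly below that of plain benzene. The forecaster assumed that dispersion attraction from the large substrate would help as well. A small, reactive methyl radical should reach an early transition state with a long forming bond, and a barrier below that of benzene would make that bond marginally longer, if anything.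

The origin of both energies and geometries is OrbMol v2, a neural network potential. In what follows, counting starts at the separate molecules, in gas-phase electronic energy. The calculation gives a 7.5 kcal/mol barrier. The blind guess of 7.0 kcal/mol for the barrier came out 0.5 kcal/mol too low. The step as a whole carries a -18.3 kcal/mol reaction energy between the separate, relaxed molecules of the two sides. The path started from a single starting conformer.

The two ring bonds at C9 come next. The reactant has C5-C9 at 1.38 Å at the path's reactant end and a C9-C1 distance of 1.39 Å at the reactant end of the path. The saddle point has C5-C9 of length 1.40 Å in the transition state and a C9-C1 distance of 1.41 Å at the saddle. The product shows C5-C9 of length 1.48 Å at the product end of the path and a C9-C1 distance of 1.50 Å at the end of the path, along with C9-C3 of length 1.54 Å at the product end of the path. For the new bond at the transition state, the computed structure shows C9-C3 of length 2.19 Å at the saddle point. The guess of 2.30 Å for C9-C3 ended up 0.11 Å too long. The potential approximates ωB97M-V/def2-TZVPD. To match DFT on similar steps, the energy of the separated reactants was raised by four tenths of a kcal/mol.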